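Which bonds have to be made and broken in `CCC[C:5]#[N+:2][CH-:3]/[C:4](C)=[N:8]/C>>CCC[c:5]1[n:2][cH:3][c:4](C)[n:8]1C`, and where does the barrier of this step stand within its class? As drawn, from left to right, this step is a ring closure of a C-imidoyl nitrile ylide to an imidazole.

The bond to be made is C5-N8, and the drawing has no bond that breaks. The reactant is an open chain running C5, N2, C3, C4, N8. C5 carries a propyl group and is triple-bonded to N2, which bears the formal positive charge. N2 is singly bonded to C3, which bears the formal negative charge and one hydrogen. C3 is singly bonded to C4, which carries a methyl group and is double-bonded to N8, and N8 carries a methyl group of its own. The new bond joins the two ends of this chain, so a five-membered ring closes, and the product has no formal charges. In a Kekulé form of the product, C3-C4 rises to a double bond and C4-N8 drops to a single bond. C5-N2, a triple bond in the reactant, is a double bond in that form.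

A solvent model enters by single points alone, on the geometries optimised in the gas phase; barriers are told in electronic energy, at B3LYP-D3(BJ)/def2-SVP; a barrier is counted from the reactant at its lowest located minimum. This step's barrier stands at 2.3 kcal/mol in the gas phase and at 3.1 kcal/mol in a conductor-like polarizable continuum model of acetonitrile, and the shift is +0.8 kcal/mol. Looking at all 64 counted steps of this class, eight of ten shifts lie from +0.4 kcal/mol to +1.3 kcal/mol, around a median of +0.9 kcal/mol; this step, itself counted, lies within that span. Should a further step of the class come up, to get the barrier in the conductor-like model of acetonitrile, add 0.9 kcal/mol to the one in the gas phase, the margin being 0.5 kcal/mol (so far does the span reach from its median); the margin tells how well the one medium's barrier can stand in for the other's, nothing on the continuum model's accuracy; at 0.5 kcal/mol the margin is over half of the median's 0.9 kcal/mol: the rule says which way the barrier shifts rather than how far. Taking this step as the case, 2.3 kcal/mol plus 0.9 kcal/mol is 3.2 kcal/mol, and the calculation in the conductor-like model of acetonitrile has 3.1 kcal/mol; the gap, 0.1 kcal/mol, lies inside the margin; the barrier in the gas phase, left as it is, lies 0.8 kcal/mol from the value computed in the conductor-like model of acetonitrile.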